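`[H]/N=[C:7](/N)[N+:8](=[C:1](C)C)[CH-:3]C`

The drawing sets one nitrogen, N8, between three carbons, each with its own groups: `[H]/N=[C:7](/N)[N+:8](=[C:1](C)C)[CH-:3]C>>[H]/N=[C:7](/N)[CH:3](C)[N:8]=[C:1](C)C`. The steps of one class all share one pattern of changing bonds between the same elements; in this step a carbon-carbon bond forms and a carbon-nitrogen bond breaks; the members are steps that start from one molecule, taken from a public data set and computed anew. Membership goes by the changing bonds and by which of them share an atom, not by what else the molecule bears; the largest member has 10 non-hydrogen atoms.

What does each reacting atom bear in the reactant? N8 carries a formal positive charge and has C1, C3 and C7 as neighbours. C1 is joined to N8 by a double bond and bears two methyl groups. C3 carries a formal negative charge, one hydrogen and one methyl group. C7 bears an imino group and an amino group, and a single bond joins it to N8. The two formal charges stand on neighbouring atoms, and the molecule is neutral overall.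

Which bonds change as drawn? C3-C7 forms and C7-N8 breaks.

Which atoms close a ring at the saddle point? C3, C7 and N8 form a ring of three atoms there, and C1 lies outside it.

What is new in the product? In `[H]/N=[C:7](/N)[CH:3](C)[N:8]=[C:1](C)C`, C7 keeps its imino and amino groups and has C3 as its third neighbour. C3 now bears C7, N8, one hydrogen and one methyl group. N8 has C3 and C1 as its two neighbours. Both C3 and N8 are neutral.

Measured from the minimum at the reactant end of the path, the two barriers share one level, B3LYP-D3(BJ)/def2-SVP in the gas phase, which also gave geometries and harmonic frequencies; in this class one molecule passes through the saddle point. A barrier with zero-point energy is the electronic barrier plus the change in the energy that vibrations retain at absolute zero. This step's barrier goes from 29.3 kcal/mol in electronic energy to 28.1 kcal/mol with zero-point energy: by -1.2 kcal/mol. The class is counted over 135 steps: their median correction is -1.7 kcal/mol, and four in five of them fall between -2.8 kcal/mol and -1.0 kcal/mol; the step told here lies inside that range. With 1.7 kcal/mol taken off, the electronic barrier met the barrier with zero-point energy within 1.1 kcal/mol in at least four of five counted steps; the same serves for a further step of the class. Here: 29.3 kcal/mol less 1.7 kcal/mol leaves 27.6 kcal/mol, against 28.1 kcal/mol computed: 0.5 kcal/mol apart, inside the margin.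

How often such an estimate holds was counted on some computed cases of the class; for further cases it may hold less often.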